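`Clc1ccc([CH:3]=[N+:2]=[N-:9])cc1.C[C:1]#[C:4]Br`

Which bonds have to be made and broken between C1, C3, C4, N2 and N9 in `Clc1ccc([CH:3]=[N+:2]=[N-:9])cc1.C[C:1]#[C:4]Br>>C[C:1]1=[C:4](Br)[N:9]=[N:2][C@H:3]1c1ccc(Cl)cc1`? As drawn, from left to right, this step is a 1,3-dipolar cycloaddition of a diazo compound to an alkyne.

Start with the left side. You have `Clc1ccc([CH:3]=[N+:2]=[N-:9])cc1`, the diazo compound, in which N9 is bonded to N2 and N2 to C3, with a positive formal charge on N2 and a negative one on N9. C3 carries one hydrogen and a para-chlorophenyl ring. The partner, `C[C:1]#[C:4]Br`, is a bromoalkyne: C1 and C4 share the triple bond, a methyl group stands on C1 and the bromine on C4. What do you have on the right? You have `C[C:1]1=[C:4](Br)[N:9]=[N:2][C@H:3]1c1ccc(Cl)cc1`, one neutral molecule whose new ring has five atoms, two of them nitrogen. Which bonds are new? C3-C1 forms and N9-C4 forms. Which are gone? None: every pair of atoms bonded on the left is still bonded on the right. C3-N2 drops to a single bond. C1-C4, a triple bond on the left, is a double bond on the right. C3 is a stereocentre in the product, and the drawing gives it one configuration.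

Electronic energies in the gas phase are used throughout; both levels are run on one set of geometries, from B3LYP-D3(BJ)/def2-SVP; a reaction energy is the difference between the separate, relaxed molecules of the two sides. At B3LYP/def2-SVP this step's reaction energy is -44.1 kcal/mol; at B3LYP-D3(BJ)/def2-SVP it is -52.5 kcal/mol; the shift is -8.4 kcal/mol. In this class, with 479 steps counted, shifts run from -9.5 kcal/mol to -5.5 kcal/mol in eight cases of ten, with a median of -7.3 kcal/mol; this step, one of those counted, lies inside that span. For a further step in this class, its reaction energy at B3LYP/def2-SVP less 7.3 kcal/mol stands for the one at B3LYP-D3(BJ)/def2-SVP, with a margin of 2.2 kcal/mol, that span's farthest reach from its median; the margin tells how well the one level can stand in for the other in this class, not how accurate either is. Applied to this step, the rule turns -44.1 kcal/mol into -51.4 kcal/mol (less 7.3 kcal/mol); the value computed at B3LYP-D3(BJ)/def2-SVP is -52.5 kcal/mol, a gap of 1.1 kcal/mol, inside the margin.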